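Which bonds have to be made and which broken in `c1ccc([N+:2](=[CH2:5])[O-:4])cc1.C[C:3]#[C:9]C(F)F>>C[C:3]1=[C:9](C(F)F)[O:4][N:2](c2ccccc2)[CH2:5]1`? Two bonds form, C5-C3 and O4-C9. As drawn, no bond is lost outright: C5-N2 drops to a single bond, and C3-C9, a triple bond on the left, stands as a double bond on the right. C3 bears the methyl group, C9 the difluoromethyl group, and N2 carries the phenyl ring. The product holds a five-membered ring of C3, C9, O4, N2 and C5. The step drawn here, read from left to right, is a 1,3-dipolar cycloaddition of a nitrone to an alkyne.

What has to be known about the structures behind any number? The saddle point and the minima on both sides were optimised at B3LYP-D3(BJ)/def2-SVP, and at that saddle point the reacting atoms form a ring of five atoms. Every other level here is a single point on those same structures. Two questions stay open. How high is the barrier at each level? And how large is the shift of each single point against the geometry's own level?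

Energies are given in electronic energy at B3LYP-D3(BJ)/def2-SVP in the gas phase and a barrier is counted from the complex of the two partners, unless something else is named. Start from the level that found the saddle point: it assigns the step a barrier of 12.3 kcal/mol at B3LYP-D3(BJ)/def2-SVP in the gas phase, in electronic energy, above the complex of the two partners. What does a single point on that saddle point give? The calculation brings a barrier of 15.8 kcal/mol at M06-2X/6-311+G(d,p)//B3LYP-D3(BJ)/def2-SVP in the gas phase, in electronic energy, above the complex of the two partners. On the same structures, the next single point yields a barrier of 13.6 kcal/mol at M06-2X/6-31G(d)//B3LYP-D3(BJ)/def2-SVP in the gas phase, in electronic energy, above the complex of the two partners. One more single point comes to a barrier of 14.8 kcal/mol at ωB97X-D/def2-SVP//B3LYP-D3(BJ)/def2-SVP in the gas phase, in electronic energy, above the complex of the two partners.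

Now the reaction energies, in the same order. The geometry's own level assigns the step a reaction energy of -44.6 kcal/mol at B3LYP-D3(BJ)/def2-SVP in the gas phase, in electronic energy, between the minima at the two ends of the path. The first single point has a reaction energy of -44.3 kcal/mol at M06-2X/6-311+G(d,p)//B3LYP-D3(BJ)/def2-SVP in the gas phase, in electronic energy, between the minima at the two ends of the path. The second brings a reaction energy of -50.6 kcal/mol at M06-2X/6-31G(d)//B3LYP-D3(BJ)/def2-SVP in the gas phase, in electronic energy, between the minima at the two ends of the path. The third yields a reaction energy of -50.6 kcal/mol at ωB97X-D/def2-SVP//B3LYP-D3(BJ)/def2-SVP in the gas phase, in electronic energy, between the minima at the two ends of the path.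

That leaves the second question, the shifts, taken again in the same order. Each is counted from the geometry's own level, and a sceptic wants the size of each one by itself. For the first single point, in electronic energy in the gas phase, the change from B3LYP-D3(BJ)/def2-SVP to M06-2X/6-311+G(d,p)//B3LYP-D3(BJ)/def2-SVP raises the barrier, counted from the complex of the two partners, by 3.5 kcal/mol. For the second, in electronic energy in the gas phase, the change from B3LYP-D3(BJ)/def2-SVP to M06-2X/6-31G(d)//B3LYP-D3(BJ)/def2-SVP raises the barrier, counted from the complex of the two partners, by 1.3 kcal/mol. For the third, in electronic energy in the gas phase, the change from B3LYP-D3(BJ)/def2-SVP to ωB97X-D/def2-SVP//B3LYP-D3(BJ)/def2-SVP raises the barrier, counted from the complex of the two partners, by 2.5 kcal/mol.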